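Which of the two new bonds has come further by the time this step reaches its saddle point? I start from the drawing: `FC(F)(F)[C:6]#[N+:5][O-:2].N#CC/[N:4]=[CH:9]/c1ccccc1>>N#CC[N:4]1[C:6](C(F)(F)F)=[N:5][O:2][C@@H:9]1c1ccccc1`. As drawn, from left to right, this step is a 1,3-dipolar cycloaddition of a nitrile oxide to an imine. Partner A is `[O-:2][N+:5]#[C:6]C(F)(F)F`, which bears O2, N5 and C6, and partner B is `N#CC/[N:4]=[CH:9]/c1ccccc1`, which bears N4 and C9.

I read partner A atom by atom. C6 carries the trifluoromethyl group and is joined to N5 by a triple bond. N5 bears the formal plus charge and O2 the formal minus charge. Now partner B. N4 is double-bonded to C9. C9 carries a phenyl ring and one hydrogen. N4 carries a methylene group with a cyano group on it.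

What has to happen? Two bonds form: C6-N4 and O2-C9. Nothing is drawn as breaking. C6-N5 goes from triple to double as drawn. N4-C9 drops to a single bond. O2-N5 is drawn single on both sides. The product holds a ring of five atoms: O2, N5, C6, N4 and C9. In the product, C6 keeps the trifluoromethyl group and C9 keeps the phenyl ring.

I hold three questions open. Do both new bonds grow at one pace? Which partner gives electrons to the other? What does each partner pay to change shape?

I go to the saddle point. The optimised structure has C6-N4 at 1.96 Å and O2-C9 at 2.70 Å at the transition state. The finished ring has C6-N4 at 1.38 Å at the product end of the path and O2-C9 at 1.43 Å.

Now I turn to the bonding. By bond order is meant the Wiberg bond order in the IAO basis, by charge the IAO charge. The new bonds show C6-N4 with a bond order of 0.36 at the transition state and O2-C9 with a bond order of 0.11. The bonds already in place show C6-N5 with a bond order of 2.03, N4-C9 with a bond order of 1.64 and O2-N5 with a bond order of 1.44. C6-N4 has covered 32% of the way to its product bond order, and O2-C9 has covered 12% of the way to its product bond order. C6-N4 is further along than O2-C9 at the transition state.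

What moves in the mode that crosses the saddle point? The structure has a single imaginary frequency of 429i cm-1. Of the stretching of the two forming bonds in the imaginary mode, C6-N4 makes up 87%.

Where on the path am I? On average the two forming bonds stand at 22% of their change in bond order at the transition state, and the transition state is early.

Which partner gives electrons? Partner B has given up 0.15 e of charge at the transition state, and partner A has taken up 0.15 e of charge at the transition state.

How high is the barrier? The level is B3LYP-D3(BJ)/def2-SVP in the gas phase and the energies are given in electronic energy, unless something else is named; a barrier is counted from the complex of the two partners. In the calculation, with the saddle point and the minima on both sides kept as optimised at B3LYP-D3(BJ)/def2-SVP, the barrier in electronic energy above the complex of the two partners in the gas phase comes to 12.7 kcal/mol at B3LYP-D3(BJ)/def2-SVP, 13.8 kcal/mol at B3LYP-D3(BJ)/def2-TZVP, 17.4 kcal/mol at M06-2X/def2-TZVP and 15.4 kcal/mol at ωB97X-D/def2-SVP.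

What does it cost to bend each partner into shape? The electronic distortion energy of partner B at B3LYP-D3(BJ)/def2-SVP in the gas phase, 1.6 kcal/mol, is smaller than that of partner A, 17.7 kcal/mol. Once bent, the partners have an electronic interaction energy of -15.0 kcal/mol between the two distorted partners at the transition state at B3LYP-D3(BJ)/def2-SVP in the gas phase.

Where does the step end? It closes the ring with a reaction energy of -30.8 kcal/mol in electronic energy between the minima at the two ends of the path at B3LYP-D3(BJ)/def2-SVP in the gas phase. With the geometries unchanged, a better level, ωB97M-V/def2-TZVP, gives this step a reaction energy of -39.9 kcal/mol.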